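How high is the barrier of this step, `CC(=O)OC[C@@H](C)[c:7]1[n:2][s:1][c:8](=O)[o:6]1>>CC(=O)OC[C@@H](C)[C:7]#[N+:2][S-:1].O=[C:8]=[O:6]`, and how far does that number vary with the conditions of the calculation?

Begin with what sits on the ring, and take your time over it. The left side shows a five-membered ring made of one sulfur, one nitrogen, one oxygen and two carbons. C7 carries the one side chain of the ring. The atom next to C7 is a stereocentre with a hydrogen, a methyl group and a methylene group on it, and that methylene group holds the acetate ester through its oxygen. Inside the ring, C7 is bonded to N2 and to O6. Going on round the ring, N2 is bonded to S1, S1 to C8, and C8 to O6. C8 also carries a carbonyl oxygen outside the ring, with no label on it.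

Now read the right side. The ring is gone, and there are two molecules. One is carbon dioxide, built from C8, O6 and the carbonyl oxygen. The other keeps the whole side chain, ester and stereocentre included, and ends in the chain C7, N2, S1. This is a nitrile sulfide, drawn with a triple bond between C7 and N2, a formal positive charge on N2 and a formal negative charge on S1. The left side carries no formal charges.

So what has to happen? Count the bonds. Two ring bonds break, C7-O6 and S1-C8. The bond between the nitrogen and the sulfur stays, and so does the bond from C7 into the side chain. C8 keeps its carbonyl oxygen. The ester group and the methyl group take no part in these changes as drawn. One saddle point joins the ring to the two products. The question of height belongs to that one structure.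

No structure was relaxed in a solvent: each number there rests on single points at the gas-phase geometries and is set against the gas phase; energies are electronic, at B3LYP-D3(BJ)/def2-SVP, the barrier counted from the minimum at the reactant end of the path; 0.5 kcal/mol or less counts as about the same.

The calculation finds a barrier of 35.2 kcal/mol in the gas phase.

The conductor-like model lowers the barrier by 2.6 kcal/mol in acetonitrile and lowers it by 1.3 kcal/mol in toluene.

SMD lowers the barrier by 2.6 kcal/mol in acetonitrile and lowers it by 1.1 kcal/mol in toluene.

The conductor-like model and SMD lie within 0.5 kcal/mol of each other in the barrier, for each solvent.

By charge is meant the IAO charge.

The labelled atoms are S1, N2, C7, C8 and O6, the ring atoms as drawn, and at them C7-O6 and S1-C8 break, while C7-N2 gains triple-bond character and C8-O6 gains double-bond character.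

The labelled atoms bear 0.25 e less charge, whatever its sign, at the transition state than at the reactant end of the path.

Of every 100 steps computed alike whose labelled atoms bear over 0.10 e less charge, signs aside, at the transition state, acetonitrile in the conductor-like model lowers the barrier in 30, leaves it about the same in 35 and raises it in 35: this step is one of the 30 with the lower barrier; in SMD acetonitrile lowers this step's barrier.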